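`C[S@:7]([CH2:4][C:8](Cl)=[CH2:1])=[N:9]C(=O)C#N`

In the reactant, sulfur S7 carries a methyl group, the methylene carbon C4 and a double bond to N9. N9 bears an acyl group whose carbonyl carbon also holds a cyano group. Next to C4 stands C8, which carries a chlorine atom and a double bond to the terminal methylene carbon C1. The reaction as drawn is `C[S@:7]([CH2:4][C:8](Cl)=[CH2:1])=[N:9]C(=O)C#N>>C[S:7][N:9](C(=O)C#N)[CH2:1][C:8](Cl)=[CH2:4]`. The step drawn here, read from left to right, is a [2,3] rearrangement of an allyl sulfilimine to an N-allyl sulfenamide.

Comparing the two sides, C1-N9 forms and C4-S7 breaks. C1-C8 drops to a single bond and C8-C4 rises to a double bond. The sulfur-nitrogen bond stays in place, drawn double in the reactant and single in the product. The chlorine atom remains on C8, the methyl group on S7 and the acyl group on N9. C4 is thus a saturated methylene carbon in the reactant and a terminal alkene carbon in the product, and C1 plays the reverse part. Written as a chain, the atoms run C1, C8, C4, S7, N9, so the new bond joins the two ends of that chain while the bond that breaks lies inside it. In the product, N9 carries three groups: S7 with its methyl group, the acyl group and C1. S7 holds only its methyl group and N9.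

Energies and bond orders along the path come next. Unless the sentence names something else, read every energy as electronic energy at B3LYP-D3(BJ)/def2-SVP in the gas phase and every barrier as measured from the minimum at the reactant end of the path. By bond order is meant the Wiberg bond order in the IAO basis, by charge the IAO charge. The bonds to watch in the calculation are C1-N9 and C4-S7: at 2% of the stretch of the path in which the bonds change, the electronic energy at B3LYP-D3(BJ)/def2-SVP in the gas phase is 9.7 kcal/mol above the minimum at the reactant end of the path, with C1-N9 at 2.74 Å (bond order 0.04), C4-S7 at 1.95 Å (0.79).

Where does the transition state lie? Judged by how far the bond changes have come, the transition state is early, and 44% of the stretch of the path in which the bonds change lies before the transition state. How high is that transition state? The calculation puts the climb to it at a barrier of 16.3 kcal/mol above the minimum at the reactant end of the path, in electronic energy at B3LYP-D3(BJ)/def2-SVP in the gas phase. Beside it stands a barrier of 25.8 kcal/mol above the minimum at the reactant end of the path, in electronic energy at ωB97M-V/def2-TZVP//B3LYP-D3(BJ)/def2-SVP in the gas phase. The path has a single stage.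

Do C4-S7 and C1-N9 change together, or one after the other? Along the path C1-N9 lags behind C4-S7. C4-S7 reaches half of its change at 42% of the stretch of the path in which the bonds change, and C1-N9 reaches half of its change at 62% of that stretch.

C1-N9 and C4-S7 are then read again: at 49% of the stretch of the path in which the bonds change, the electronic energy at B3LYP-D3(BJ)/def2-SVP in the gas phase is 16.1 kcal/mol above the minimum at the reactant end of the path, with C1-N9 at 2.22 Å (bond order 0.33), C4-S7 at 2.46 Å (0.36). From the point at 49% of that stretch the energy has 39.7 kcal/mol yet to fall to the minimum at the product end of the path. The step as a whole comes with a -23.6 kcal/mol reaction energy between the minima at the two ends of the path, in electronic energy at B3LYP-D3(BJ)/def2-SVP in the gas phase. Oxidised sulfur needs a larger basis than def2-SVP. For steps of this kind the more reliable ωB97M-V/def2-TZVP puts the reaction energy about 7 kcal/mol higher than B3LYP-D3(BJ)/def2-SVP does, which would make it about -17 kcal/mol for this step.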